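`O=[c:5]1[o:6][n:8][c:2](-[c:9]2cccc(-c3ccc(C(F)(F)F)cc3)c2)[o:1]1`

Study notes, one step, a ring that comes apart. The reactant is a five-membered ring. C5 carries the exocyclic carbonyl oxygen and sits between O6 and O1. O6 is bonded to N8, N8 to C2, and C2 closes the ring through O1. C2 also bears a biaryl group through the aryl carbon C9, and the outer ring of that biaryl carries a trifluoromethyl group. The step as drawn is `O=[c:5]1[o:6][n:8][c:2](-[c:9]2cccc(-c3ccc(C(F)(F)F)cc3)c2)[o:1]1>>O=[C:5]=[O:6].FC(F)(F)c1ccc(-c2ccc[c:9]([N:8]=[C:2]=[O:1])c2)cc1`.

As drawn, from left to right, this step is a loss of carbon dioxide from a dioxazolone to an isocyanate (the Lossen type).

Reading the labels across the arrow: C9-N8 forms, while C9-C2, N8-O6 and C5-O1 break. So three bonds break and one forms. On the right, C5 and O6 leave with the exocyclic oxygen as carbon dioxide, and the chain C9, N8, C2, O1 is the aryl isocyanate.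

The forecaster reasoned that N8-O6 would be the weakest link, a single bond between two electronegative atoms. The forecaster expected it to stretch first. C9-C2 should give way only once the oxygen had left N8, since the aryl shift would need an electron-deficient nitrogen. The transition state should then sit roughly midway, with the ring largely opened and the aryl group still on C2. The path should run in two stages, ring opening through the barrier and then a downhill aryl migration. The forecaster reasoned that the weak nitrogen-oxygen bond and the formation of carbon dioxide would fix the barrier height.

Now the calculation. Barriers are counted from the minimum at the reactant end of the path; unless something else is named they are given in electronic energy, in the gas phase, at B3LYP-D3(BJ)/def2-SVP. The bond orders are of Wiberg's kind, in the IAO basis.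

Where does the transition state lie? The transition state comes at 36% of the stretch of the path in which the bonds change. Look at the four labelled bonds there, N8-O6 and C5-O1 above all: at 36% of the stretch of the path in which the bonds change the electronic energy at B3LYP-D3(BJ)/def2-SVP in the gas phase is 42.3 kcal/mol above the minimum at the reactant end of the path, with C9-N8 at 2.15 Å (bond order 0.17), C9-C2 at 1.53 Å (0.85), N8-O6 at 1.93 Å (0.35), C5-O1 at 2.14 Å (0.19). Judged at the transition state, the guess that N8-O6 would stretch first does not hold against C5-O1, which is further broken there. The blind forecast that the transition state would be central holds: judged by how far the bond changes have come at the transition state, 45% on average (under 40% early, over 60% late), the transition state is central; the per cent of the stretch says where it lies on the way, which is another measure.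

How high is that saddle point? The climb to it comes out as a barrier in electronic energy above the minimum at the reactant end of the path at ωB97M-V/def2-TZVP//B3LYP-D3(BJ)/def2-SVP in the gas phase that comes to 44.9 kcal/mol. The path's own figure is a barrier in electronic energy above the minimum at the reactant end of the path at B3LYP-D3(BJ)/def2-SVP in the gas phase that comes to 42.3 kcal/mol. The blind forecast of 30.0 kcal/mol for the barrier in electronic energy above the minimum at the reactant end of the path at B3LYP-D3(BJ)/def2-SVP in the gas phase was 12.3 kcal/mol too low.

Do the bonds change together or one after the other? The blind forecast that N8-O6 would change before C9-C2 along the path holds: along the path C9-C2 lags behind N8-O6. In numbers, N8-O6 reaches half of its change at 29% of the stretch of the path in which the bonds change, while C9-C2 reaches half of its change at 60% of that stretch. And what of C5-O1 against C9-C2? Along the path C5-O1 changes before C9-C2. And N8-O6 against C9-N8? Along the path C9-N8 lags behind N8-O6.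

The blind forecast that the path would run in two stages does not hold: the path has a single stage.

Where do C9-N8 and C9-C2 stand at the close of the stretch? At 100% of the stretch of the path in which the bonds change the electronic energy at B3LYP-D3(BJ)/def2-SVP in the gas phase is 17.0 kcal/mol below the minimum at the reactant end of the path, with C9-N8 at 1.44 Å (bond order 0.93), C9-C2 at 2.05 Å (0.08), N8-O6 at 2.74 Å (0.00), C5-O1 at 2.58 Å (0.01). The point at 100% of that stretch is not the path's end: its energy stands 27.3 kcal/mol above the minimum at the product end of the path. The step carries a -44.3 kcal/mol reaction energy in electronic energy between the minima at the two ends of the path at B3LYP-D3(BJ)/def2-SVP in the gas phase.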